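Which bonds have to change before any energy is worth asking for? In `N#C/[C:9](=[N:1]/[H])[O:4][CH:8]=[O:3]` the hydrogen H1 stands on the imine nitrogen N1, and the formyl oxygen O3 is the atom that takes it up. O3-H1 forms. N1-H1 breaks. C9-O4 breaks, and with it the molecule comes apart into `N#C[C:9]#[N:1]` and `[OH:3][CH:8]=[O:4]`. The other bonds adjust as the drawn structures show: N1-C9 rises to a triple bond, O4-C8 rises to a double bond, and C8-O3 drops to a single bond. At the saddle point the reacting atoms form a ring of six atoms: N1, H1, O3, C8, O4 and C9.

A sceptic now asks what a barrier for this step means at all. Counted from where, in which kind of energy, on whose geometries? Here the convention has to be fixed: the level is B3LYP-D3(BJ)/def2-SVP in the gas phase and the energies are given in electronic energy, unless something else is named; a barrier is counted from the minimum at the reactant end of the path. The saddle point and the minima on both sides were optimised at this level, and the other levels are single points on those structures.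

Two things are then open. What does the dispersion term contribute to the climb? And what does a change to the other named level do to it?

On the dispersion term the calculation is plain: at B3LYP-D3(BJ)/def2-SVP, in electronic energy, the D3(BJ) dispersion term moves the barrier, counted from the minimum at the reactant end of the path, by 0.0 kcal/mol, which counts as about the same.

On the change of level, going from B3LYP-D3(BJ)/def2-SVP to M06-2X/def2-TZVP//B3LYP-D3(BJ)/def2-SVP, in electronic energy in the gas phase, raises the barrier, counted from the minimum at the reactant end of the path, by 3.0 kcal/mol.

Only now are the barriers themselves worth reading, each tied to its own level. For the loss of `O=CO` from `[H]/N=C(/C#N)OC=O`, with the saddle point and the minima on both sides kept as optimised at B3LYP-D3(BJ)/def2-SVP, the barrier in electronic energy above the minimum at the reactant end of the path in the gas phase comes to 25.6 kcal/mol at B3LYP-D3(BJ)/def2-SVP, 25.6 kcal/mol at B3LYP/def2-SVP and 28.6 kcal/mol at M06-2X/def2-TZVP.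

What of the two ends of the path, the bound reactant on one side and the pair of fragments on the other? The optimised minima yield a reaction energy of 3.3 kcal/mol in electronic energy between the minima at the two ends of the path at B3LYP-D3(BJ)/def2-SVP in the gas phase. With the dispersion term left out, the same pair of minima shows a reaction energy of 2.5 kcal/mol in electronic energy between the minima at the two ends of the path at B3LYP/def2-SVP//B3LYP-D3(BJ)/def2-SVP in the gas phase. The remaining single points come to a reaction energy of 1.9 kcal/mol in electronic energy between the minima at the two ends of the path at M06-2X/def2-TZVP//B3LYP-D3(BJ)/def2-SVP in the gas phase.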